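`NC(=O)[CH:8]=[CH2:6].CC(C)[C:7](=[O:4])[O:10][OH:2]>>NC(=O)[C@@H:8]1[CH2:6][O:2]1.CC(C)[C:7]([OH:4])=[O:10]`

`NC(=O)[CH:8]=[CH2:6].Clc1ccc([C:7](=[O:4])[O:10][OH:2])cc1>>NC(=O)[C@@H:8]1[CH2:6][O:2]1.Clc1ccc([C:7]([OH:4])=[O:10])cc1`

The two reactions shown share their class: either one, taken from left to right as drawn, is an epoxidation of an alkene by a peracid (the Prilezhaev reaction).

The isopropyl member and the 4-chlorophenyl member share one alkene on the left-hand side: a primary amide whose carbonyl carbon is bonded to C8, with the double bond C6-C8 ending in the methylene carbon C6. The second molecule on the left-hand side of each member is a peracid. In it, C7 carries a double bond to O4 and a single bond to O10, O10 is bonded to O2, and O2 bears H2. The right-hand side of each member holds an epoxide and a carboxylic acid. The epoxide is a three-membered ring. Its ring atoms are C6, C8 and O2, and the amide stands on C8. In the carboxylic acid, H2 has moved onto O4.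

Three bonds are new on the right-hand side: C6-O2, C8-O2 and H2-O4. Two are gone: O2-H2 and O2-O10. As drawn, C6-C8 drops to a single bond, C7-O4 drops to a single bond, and O10-C7 rises to a double bond.

The one group that is changed stands on C7: an isopropyl group in the isopropyl member, a 4-chlorophenyl group in the 4-chlorophenyl member. On the left-hand side it sits on C7, an atom whose bonds to O4 and O10 change, and O10 separates C7 from O2. On the right-hand side it sits on C7 of the carboxylic acid, in the molecule apart from the epoxide ring.

Both reaction energies are defined alike: the difference between the separate, relaxed molecules of the two sides, with the left-hand side subtracted; the structures of reactants and products were optimised once, at B3LYP-D3(BJ)/def2-SVP, and both levels use them; lower means more negative or less positive, and a lower member is named only where the two differ by more than 1.0 kcal/mol; the four reaction energies are electronic energies, computed for the gas phase.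

Taken at M06-2X/def2-TZVP, the reaction energy is -53.6 kcal/mol in the isopropyl member's case and -54.7 kcal/mol in the 4-chlorophenyl member's; the 4-chlorophenyl member's reaction energy is the lower of the two, by 1.1 kcal/mol.

At ωB97M-V/def2-TZVP, -49.7 kcal/mol is computed as the reaction energy of the isopropyl member, -51.0 kcal/mol as that of the 4-chlorophenyl member: the 4-chlorophenyl member is lower in reaction energy by 1.3 kcal/mol.

The 4-chlorophenyl member's reaction energy less the isopropyl member's equals the energy of an exchange on paper, in which the 4-chlorophenyl member's reaction runs forwards and the isopropyl member's backwards.

The isopropyl member's reaction energy shifts by +3.9 kcal/mol between M06-2X/def2-TZVP and ωB97M-V/def2-TZVP; the 4-chlorophenyl member's shifts by +3.7 kcal/mol; the difference between the two changes by 0.2 kcal/mol, from -1.1 kcal/mol to -1.3 kcal/mol.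

In this class, where 756 pairs of 492 reactions are counted, a pair's difference changes by a median of 0.2 kcal/mol, against 3.1 kcal/mol for a reaction energy alone, both as sizes; in eight pairs out of ten the change is 0.4 kcal/mol or less; 420 pairs can be ranked at M06-2X/def2-TZVP, and at ωB97M-V/def2-TZVP the ranking is unchanged in 391, reversed in none and lost, as too close, in 29; this pair is one of the pairs counted for the class.

If a further pair from the class is to be judged, the difference at ωB97M-V/def2-TZVP can be put equal to the one at M06-2X/def2-TZVP, a rule that is off by 0.4 kcal/mol or less eight times out of ten; of the 420 ranked pairs the ranking survives in 391; a difference changes by 0.2 kcal/mol in the median, a reaction energy on its own shifts by 3.1 kcal/mol: at least twice as much; the 0.4 kcal/mol reflects how the differences scatter, not how accurate either level is.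

In this pair the difference changes by 0.2 kcal/mol, within the rule's 0.4 kcal/mol; and the 4-chlorophenyl member keeps the lower reaction energy from M06-2X/def2-TZVP to ωB97M-V/def2-TZVP.

How often such an estimate holds was counted on some computed cases of the class; for further cases it may hold less often.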